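`C[N-:3][N+:1]#[C:7]C(F)(F)F.C[Se][CH:9]=[CH2:8]`

A trifluoromethyl group sits on C7 and a methyl group on N3 of `C[N-:3][N+:1]#[C:7]C(F)(F)F`, with N1 between these two atoms. In `C[Se][CH:9]=[CH2:8]` a selenium atom carrying a methyl group sits on C9, and C8 is a methylene end. The reaction as drawn is `C[N-:3][N+:1]#[C:7]C(F)(F)F.C[Se][CH:9]=[CH2:8]>>C[Se][C@@H:9]1[C:7](C(F)(F)F)=[N:1][N:3](C)[CH2:8]1`.

As drawn, from left to right, this step is a 1,3-dipolar cycloaddition of a nitrile imine to an alkene.

Where do the formal charges stand? In the first molecule N3 bears the negative charge and N1 the positive one. The product has no formal charge on any atom.

Which bonds are new? C7-C9 forms between the carbon with the trifluoromethyl group and the carbon with the selenium atom. N3-C8 forms between the methylated nitrogen and the methylene end.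

What becomes of the multiple bonds? C9-C8 drops to a single bond. C7-N1, a triple bond in the reactant as drawn, is a double bond in the product.

What does the product contain? Its atoms C7, N1, N3, C8 and C9 make a ring of five atoms. C9 carries one hydrogen and is a stereocentre, drawn in one configuration.

One level serves throughout, B3LYP-D3(BJ)/def2-SVP, and the energies are electronic; no structure was relaxed in a solvent model: each such model acts on the gas-phase geometries as they are; each barrier stands above the separated molecules. For this step a barrier of 2.7 kcal/mol in the gas phase stands beside one of 4.0 kcal/mol in a conductor-like polarizable continuum model of toluene; that makes a shift of +1.3 kcal/mol. Among the steps counted for the class, 217 in all, the same change of medium shifts the barrier by +1.2 kcal/mol in the median, and by +0.8 kcal/mol to +1.7 kcal/mol in eight of ten; this step is one of the counted; it lies within that span. Should a further step of the class come up, the barrier in the conductor-like model of toluene is estimated as the one in the gas phase plus 1.2 kcal/mol; that estimate has a margin of 0.5 kcal/mol, the span's greatest distance from the median; the margin tells how well the one medium's barrier can stand in for the other's, nothing on the continuum model's accuracy. On the present step 2.7 kcal/mol plus 1.2 kcal/mol comes out at 3.9 kcal/mol, beside 4.0 kcal/mol computed in the conductor-like model of toluene, a distance of 0.1 kcal/mol, inside the margin; with nothing added the gap would be 1.3 kcal/mol.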